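`CCC[C:8]#[N+:2][S-:5].CS[CH:6]=[CH2:3]`

What stays the same in both reactions is one partner, `CCC[C:8]#[N+:2][S-:5]`: a propyl group on C8, then N2, then S5, with a formal plus charge on N2 and a formal minus charge on S5. Also the same is what it does to a carbon-carbon double bond, here between C6 and C3. Two bonds form, C8-C6 and S5-C3. C6-C3 drops to a single bond, and C8-N2 drops from a triple to a double bond as drawn. The product of each reaction holds a five-membered ring.

Only the group on C6 differs. The methylthio member has `[CH2:3]=[CH:6]SC` as its partner, and the 2-thienyl member has `[CH2:3]=[CH:6]c1cccs1`. The methylthio group puts a sulfur with a methyl on C6; the 2-thienyl group puts a ring there, bonded through the ring carbon next to the ring sulfur. C6 is itself an atom that takes on a new bond, and C3 beside it, with two hydrogens and no group, takes on the other. The change sits on a reacting atom, one bond from the other end of the double bond. How high is the barrier with each group, and what does the swap do to it?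

Energies now enter. Unless something else is named, an energy here is an electronic energy at ωB97M-V/def2-TZVP on geometries from B3LYP-D3(BJ)/def2-SVP in the gas phase, and a barrier is counted from the separated molecules. For the swap of the group on C6, from the methylthio member to the 2-thienyl member the barrier in electronic energy above the separated molecules at ωB97M-V/def2-TZVP//B3LYP-D3(BJ)/def2-SVP in the gas phase goes down by 4.9 kcal/mol, from 10.9 kcal/mol to 6.0 kcal/mol. For the same two members, the barrier in electronic energy above the separated molecules at B3LYP-D3(BJ)/def2-SVP in the gas phase for the methylthio member, 5.6 kcal/mol, is higher than that for the 2-thienyl member, 1.5 kcal/mol.

What do the two transition states look like? The charges are IAO charges and the bond orders are of Wiberg's kind, in the IAO basis, at B3LYP-D3(BJ)/def2-SVP. As for the position of the saddle point on the path, the transition state is early in both members.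

The changed group stands on C6. The bond to ask about next is C8-C6, the one that forms at that very atom. How long is it in each member at the saddle point? C8-C6 at the transition state of the methylthio member, 2.22 Å, is shorter than that bond at the transition state of the 2-thienyl member, 2.26 Å.

Then comes the other new bond, at C3, the neighbour of the changed atom. How long is that one? S5-C3 at the transition state of the 2-thienyl member, 2.58 Å, is shorter than that bond at the transition state of the methylthio member, 2.67 Å. And how do the two new bonds stand against each other in the methylthio member? C8-C6 and S5-C3 are about equally far along at the transition state of the methylthio member.

The atoms to look at for charge are C6, which holds the group, and S5, the sulfur that bonds to C3. What do they carry at the saddle point? The charge on C6 at the transition state of the 2-thienyl member, -0.18 e, is more positive than that at the transition state of the methylthio member, -0.27 e. On the sulfur, the charge on S5 at the transition state of the 2-thienyl member, 0.04 e, is more positive than that at the transition state of the methylthio member, 0.00 e. For the two remaining carbons of the new bonds, the two members are about the same in the charge on C8 and the charge on C3, all at the transition state.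

Where does the step end? Each member closes its ring, `CCC[C:8]1=[N:2][S:5][CH2:3][C@@H:6]1SC` with the methylthio group and `CCC[C:8]1=[N:2][S:5][CH2:3][C@@H:6]1c1cccs1` with the 2-thienyl group on C6. For the energy of that whole change, the reaction energy in electronic energy between the separate, relaxed molecules of the two sides at ωB97M-V/def2-TZVP//B3LYP-D3(BJ)/def2-SVP in the gas phase for the methylthio member, -48.8 kcal/mol, and that for the 2-thienyl member, -48.4 kcal/mol, are about the same.

Which distance at the transition state goes along with the barrier in this pair?

In this pair the lower barrier in electronic energy above the separated molecules at ωB97M-V/def2-TZVP//B3LYP-D3(BJ)/def2-SVP in the gas phase goes with the shorter S5-C3 distance at the transition state.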